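Question: for the step `[H]/N=[C:9](C)\[C:8](C)=N\[H].C[NH:7]N>>[H]/N=[C:8](\C)[N:7](C)N.[H]/N=[CH:9]/C`, what barrier does each of two kinds of calculation give, where does the gap between them stand among steps of the same bond pattern, and what allowance does it give for a next step? H7-C9 and N7-C8 have to form, and N7-H7 and C9-C8 have to break. A carbon-hydrogen bond forms, a carbon-nitrogen bond forms, a carbon-carbon bond breaks and a hydrogen-nitrogen bond breaks: this step and the other members of its class, steps that start from two molecules, taken from a public data set and computed anew, share this pattern of bonds. The sorting looks at the changing bonds and at which of them share an atom, at nothing beyond in the molecules; the members hold up to 10 non-hydrogen atoms. The first reactant, `[H]/N=[C:9](C)\[C:8](C)=N\[H]`, is butane-2,3-diimine, a chain in which C8 and C9 are directly bonded. Each of these two carbons carries a methyl group and a double bond to a nitrogen that bears one hydrogen. C8 and C9 carry the same groups as drawn, but the double bond to nitrogen is E at C8 and Z at C9. The second reactant, `C[NH:7]N`, is methylhydrazine: N7 carries a methyl group, an amino group and H7, the one hydrogen on that nitrogen. Both molecules are neutral and open-chain. At the saddle point, the reacting atoms H7, N7, C8 and C9 make up a ring of four atoms. Two molecules come out. In `[H]/N=[C:8](\C)[N:7](C)N`, C8 now bears N7 in place of C9, and N7 bears C8 in place of H7. In `[H]/N=[CH:9]/C`, which is ethanimine, C9 now bears the former H7 in place of C8. Counted from the separated molecules: electronic energies, gas phase, geometries from B3LYP-D3(BJ)/def2-SVP throughout. The barrier of this step: 62.1 kcal/mol at B3LYP-D3(BJ)/def2-SVP; 67.3 kcal/mol at ωB97M-V/def2-TZVP; the move, +5.2 kcal/mol. For that change the class's median is +7.3 kcal/mol over 90 steps computed alike; eight of ten lie between +3.6 kcal/mol and +8.7 kcal/mol; this step lies inside that span. The barrier at ωB97M-V/def2-TZVP of a next step computed alike is estimated by its barrier at B3LYP-D3(BJ)/def2-SVP with the class's median added, give or take 3.7 kcal/mol: it held in eight of ten or more of these steps. This step's own barriers, 62.1 kcal/mol at B3LYP-D3(BJ)/def2-SVP and 67.3 kcal/mol at ωB97M-V/def2-TZVP, differ by 5.2 kcal/mol; with the median added the sum reads 69.4 kcal/mol and misses by 2.1 kcal/mol: within the allowance. This step is one of the 90 steps counted.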